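`CO[C@@H:8]1[C:7](=O)[CH:4]=[C:1]1O[Si](C)(C)C>>CO/[CH:8]=[C:1](/O[Si](C)(C)C)[CH:4]=[C:7]=O`

`CO[C@H:8]1[C:7](=O)[CH:4]=[C:1]1c1ccncc1>>CO/[CH:8]=[C:1](/c1ccncc1)[CH:4]=[C:7]=O`

Read from left to right, both reactions drawn here are of one class: each is an electrocyclic ring opening of a cyclobutenone to a vinylketene.

Common to the trimethylsiloxy member and the 4-pyridyl member is the cyclobutenone core, a four-membered all-carbon ring with a ketone and one double bond in the ring. Around the ring run C8, C7, C4 and C1. C7 is the carbonyl carbon, C8 bears a hydrogen and a methoxy group, and C4 bears a hydrogen and is joined to C1 by the ring double bond. In both members the single bond C7-C8 breaks, which opens the ring, and no new bond forms. C7-C4 rises to a double bond, C4-C1 drops to a single bond, and C1-C8 rises to a double bond. The one group that differs stands on C1: in the trimethylsiloxy member it is bound through oxygen, which carries a silicon with three methyl groups, and in the 4-pyridyl member it is a six-membered ring bound through the carbon opposite its nitrogen. C1 is an end of neither C7-C8 nor any new bond, and it lies next to C8. The products are open-chain vinylketenes, with the ketene unit on C4 at one end of the chain, the methoxy group on C8 at the other, and the changed group on C1 between them.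

The energies in both media rest on the geometries optimised in the gas phase; no lower barrier is named where the two lie within 1.0 kcal/mol; either member's barrier starts from the reactant at its lowest located minimum; all barriers here are electronic energies from one level, B3LYP-D3(BJ)/def2-SVP.

The trimethylsiloxy member comes to a barrier of 35.2 kcal/mol in the gas phase, the 4-pyridyl member to one of 32.7 kcal/mol: the 4-pyridyl member has the lower barrier, by 2.5 kcal/mol.

The trimethylsiloxy member's barrier stands at 35.3 kcal/mol and the 4-pyridyl member's at 33.3 kcal/mol in a conductor-like polarizable continuum model of toluene; the gap is 2.0 kcal/mol, and the lower barrier is the 4-pyridyl member's.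

Set against the gas phase, the conductor-like model of toluene moves the trimethylsiloxy member's barrier by +0.1 kcal/mol and the 4-pyridyl member's by +0.6 kcal/mol: the gap (the 4-pyridyl member's barrier less the trimethylsiloxy member's) goes from -2.5 kcal/mol to -2.0 kcal/mol and so moves by 0.5 kcal/mol.

Across 350 counted pairs of 307 reactions in this class, barriers move by 0.8 kcal/mol in the median, gaps by 0.2 kcal/mol, each taken without its sign; in eight of ten pairs the gap moves by 0.4 kcal/mol at most; the order that is called in the gas phase, in 237 pairs, stands in the conductor-like model of toluene in 224, is turned round in none and is too close to call in 13; this pair is one of those counted.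

When a further pair of the class is taken up, carry the gap over from the gas phase to the conductor-like model of toluene unchanged and allow 0.4 kcal/mol, which covers eight cases of ten; a barrier by itself moves by 0.8 kcal/mol in the median, at least twice as far as a gap (0.2 kcal/mol); these numbers are on the change of medium alone, not on how true the continuum model is.

This pair's gap moves by 0.5 kcal/mol, beyond the allowance of 0.4 kcal/mol; and the order stands: the lower barrier is the 4-pyridyl member's in the gas phase and in the conductor-like model of toluene.

How often such an estimate holds was counted on some computed cases of the class; for further cases it may hold less often.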